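Let us start with what is drawn on the board. One molecule is `[CH:1]#[N+:2][CH2-:7]`: three heavy atoms in a row, with the carbon C1 bearing one hydrogen at one end, the positively charged nitrogen N2 in the middle, and the methylene carbon C7 with its formal negative charge at the other end. The second molecule is `CC[C:6](C(=O)OC)=[CH2:3]`. Its double bond runs between C6 and C3. C3 is a plain methylene end. C6 carries two groups, an ethyl group and a methyl ester group, and has no hydrogen of its own.

The product is `CC[C@@:6]1(C(=O)OC)[CH:1]=[N:2][CH2:7][CH2:3]1`. We read off its connections one by one. C1-C6 forms, and C7-C3 forms, so a ring of five atoms closes, made of C6, C1, N2, C7 and C3. C6-C3 drops to a single bond. C6 becomes a quaternary stereocentre that still holds the ethyl and the ester group, now next to the carbon-nitrogen double bond of C1 and N2. The saddle point that links the two sides has the ester carbonyl group s-cis to the reacting C6-C3 double bond. Its geometry, and the geometries of the minima on both sides, were optimised at B3LYP-D3(BJ)/def2-SVP in the gas phase; every other level we write down is a single point on those structures.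

What do we want to know? How high is the barrier of this step, and by how much does the number differ when the level is exchanged while the structures stay as they are?

We fix our convention before any number goes on the board: energies are given in electronic energy at B3LYP-D3(BJ)/def2-SVP in the gas phase, unless something else is named, and a barrier is counted from the separated molecules.

We begin with the shifts and keep the same family of levels to begin with. Set against B3LYP-D3(BJ)/def2-SVP, B3LYP/6-31G(d)//B3LYP-D3(BJ)/def2-SVP raises the barrier, counted from the separated molecules, by 5.7 kcal/mol, both in electronic energy in the gas phase. Next we keep the geometry's own method and exchange only the basis set for the triple-zeta one: set against B3LYP-D3(BJ)/def2-SVP, B3LYP-D3(BJ)/def2-TZVP//B3LYP-D3(BJ)/def2-SVP raises the barrier, counted from the separated molecules, by 1.9 kcal/mol, both in electronic energy in the gas phase.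

Now the two range-separated levels. With the basis set of the geometry, set against B3LYP-D3(BJ)/def2-SVP, ωB97X-D/def2-SVP//B3LYP-D3(BJ)/def2-SVP raises the barrier, counted from the separated molecules, by 2.5 kcal/mol, both in electronic energy in the gas phase. For the remaining level, set against B3LYP-D3(BJ)/def2-SVP, ωB97M-V/def2-TZVP//B3LYP-D3(BJ)/def2-SVP raises the barrier, counted from the separated molecules, by 2.9 kcal/mol, both in electronic energy in the gas phase.

With the shifts on the board, we write out the barriers themselves beside them: on the geometries optimised at B3LYP-D3(BJ)/def2-SVP, the saddle point's and those of the minima on both sides, the barrier in electronic energy above the separated molecules in the gas phase comes to 0.6 kcal/mol at B3LYP-D3(BJ)/def2-SVP, 6.3 kcal/mol at B3LYP/6-31G(d), 2.5 kcal/mol at B3LYP-D3(BJ)/def2-TZVP, 3.4 kcal/mol at ωB97M-V/def2-TZVP and 3.0 kcal/mol at ωB97X-D/def2-SVP.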